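A bromine on one molecule, a methyl and a trifluoroacetyl group on the other: those are the groups that catch my eye in `Br/[CH:3]=[CH:9]/[CH:2]=[CH2:8].C[C:6](C(=O)C(F)(F)F)=[CH2:1]>>C[C@:6]1(C(=O)C(F)(F)F)[CH2:8][CH:2]=[CH:9][C@H:3](Br)[CH2:1]1`. Partner A is `[CH2:8]=[CH:2]/[CH:9]=[CH:3]/Br`, which bears C2, C3, C8 and C9, and partner B is `[CH2:1]=[C:6](C)C(=O)C(F)(F)F`, which bears C1 and C6. Bromine sits on C3, at one end of the chain C3, C9, C2, C8, and C8 at the far end is a plain methylene. C6 carries both the methyl group and the trifluoroacetyl group, and its neighbour C1 is a plain methylene.

As drawn, from left to right, this step is a Diels-Alder reaction.

To follow the bonds and the electrons, by bond order is meant the Wiberg bond order in the IAO basis, by charge the IAO charge, at B3LYP-D3(BJ)/def2-SVP. Two bonds form, C8-C6 and C3-C1, and they close a six-membered ring. C8-C2, C9-C3 and C6-C1 each drop to a single bond, and C2-C9 gains double-bond character. The bromine end and the methylene end of the chain are different, and so are the two carbons they must reach. Do the two new bonds grow at one pace? Which partner gives electrons? How high is the climb, and where does the step finish?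

Take the new bonds at the top of the climb. The optimised structure has lengths of 2.52 Å for C8-C6 and 2.07 Å for C3-C1 at the transition state. The finished ring has C8-C6 measuring 1.55 Å at the product end of the path and C3-C1 measuring 1.53 Å. On bond order, C8-C6 has covered 24% of the way to its product bond order at the transition state, and C3-C1 has covered 45% of the way to its product bond order. As for the sequence, along the path C3-C1 changes before C8-C6. Along the path the bonds change in one stage. Where between start and finish does this point lie? The transition state is early.

Which way do the electrons go? Partner A has given up 0.10 e of charge at the transition state, and partner B has taken up 0.10 e of charge at the transition state. On the orbitals, the gap from the HOMO of partner B to the LUMO of partner A at B3LYP-D3(BJ)/def2-SVP, 6.5 eV, is larger than the gap from the HOMO of partner A to the LUMO of partner B at B3LYP-D3(BJ)/def2-SVP, 4.0 eV.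

Now the cost, and first the terms it is quoted in: unless something else is named, barriers are counted from the separated molecules and given in electronic energy with zero-point energy, in the gas phase, at ωB97M-V/def2-TZVP//B3LYP-D3(BJ)/def2-SVP. Counted that way, the calculation arrives at a barrier that comes to 19.7 kcal/mol in electronic energy with zero-point energy above the separated molecules at ωB97M-V/def2-TZVP//B3LYP-D3(BJ)/def2-SVP in the gas phase. What does it take to bend each partner into shape? The electronic distortion energy of partner B at B3LYP-D3(BJ)/def2-SVP in the gas phase, 12.0 kcal/mol, is smaller than that of partner A, 18.4 kcal/mol. Once bent, the pair meets with an electronic interaction energy of -20.1 kcal/mol between the two distorted partners at the transition state at B3LYP-D3(BJ)/def2-SVP in the gas phase.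

Where does the step finish? It closes with a -40.5 kcal/mol reaction energy in electronic energy with zero-point energy between the separate, relaxed molecules of the two sides at ωB97M-V/def2-TZVP//B3LYP-D3(BJ)/def2-SVP in the gas phase.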